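How does the reaction `C[NH:4][C:8]#[CH:3].N[OH:2]>>[H]/[C-:3]=[C:8](\[O:2]N)[NH2+:4]C` run from one end of its path to the other, and how high is its barrier?

Start with the groups on the reacting atoms. On the left, C8 is one end of a carbon-carbon triple bond and carries the nitrogen N4. N4 bears a methyl group and one hydrogen. C3, the other end of the triple bond, carries a single hydrogen. In the second molecule, O2 carries H2 and an amino group. On the right, C8 carries both O2 and N4. N4 now bears the former H2 as well as its own hydrogen and the methyl group, and it has a formal positive charge. C3 keeps its one hydrogen and has a formal negative charge. The link between C3 and C8 is drawn as a double bond there. Two bonds form, C8-O2 and N4-H2, and one bond breaks, O2-H2.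

From the structures the forecaster mistakenly expected N4 to be the most basic site, though an ynamine is more basic at its β carbon, here C3. On that mistaken premise, the complex should already have H2 pointed at N4. The forecaster reasoned that H2 would move across from O2 to N4 as the opening event. It thought that this transfer would be one smooth event, with O2-H2 loosening exactly as N4-H2 tightened. The forecaster concluded that those two bonds would change together. The forecaster pictured C8 turning electron-poor once N4 had taken the proton. The oxygen should then close onto C8. The forecaster inferred that the path would run in two stages: a proton transfer, then the closure of C8-O2. The forecaster argued that nothing on C3 would stabilize the negative charge of the product. With charges held apart and no solvent, the product should lie high above the complex. The transition state should therefore come late, close to the product. The forecaster judged that the four-centre arrangement and the charge separation would together fix the height of the barrier.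

Now the path itself. Throughout, energies are given in electronic energy at B3LYP-D3(BJ)/def2-SVP in the gas phase, unless something else is named, and a barrier is counted from the complex of the two partners. Here bond orders are Wiberg bond orders in the IAO basis.

What to look at on the climb is where H2 stands between O2 and N4, and the distance C8-O2. 23% into the stretch of the path in which the bonds change, the electronic energy at B3LYP-D3(BJ)/def2-SVP in the gas phase stands at 43.4 kcal/mol above the complex of the two partners; C8-O2 is 1.90 Å long (bond order 0.26), N4-H2 is 1.54 Å long (0.19), O2-H2 is 1.01 Å long (0.67).

Where does the transition state lie? The transition state lies at 41% of the stretch of the path in which the bonds change. At that saddle point, O2-H2 and N4-H2 are about equally far along at the transition state. Its height comes out as a barrier of 55.2 kcal/mol in electronic energy above the complex of the two partners at B3LYP-D3(BJ)/def2-SVP in the gas phase. A second level gives a barrier of 59.4 kcal/mol in electronic energy above the complex of the two partners at ωB97M-V/def2-TZVP//B3LYP-D3(BJ)/def2-SVP in the gas phase. The blind forecast of 40.0 kcal/mol for the barrier in electronic energy above the complex of the two partners at B3LYP-D3(BJ)/def2-SVP in the gas phase was 15.2 kcal/mol too low.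

Now the place of the saddle point on the path. The blind forecast that the transition state would be late does not hold: judged by how far the bond changes have come, the transition state is central. The forecast that the path would run in two stages does not hold: the path has a single stage.

And do the bonds at H2 change in one motion or one after the other? The forecast that the two bonds would change together along the path is left without a verdict here.

The next place to look is again H2 between O2 and N4, along with the distance C8-O2. 51% into the stretch of the path in which the bonds change, the electronic energy at B3LYP-D3(BJ)/def2-SVP in the gas phase stands at 53.8 kcal/mol above the complex of the two partners; C8-O2 is 1.81 Å long (bond order 0.51), N4-H2 is 1.08 Å long (0.69), O2-H2 is 1.54 Å long (0.18). The point at 51% of that stretch is not the path's end: its energy stands 23.2 kcal/mol above the minimum at the product end of the path. The calculation gives a 30.6 kcal/mol reaction energy in electronic energy between the minima at the two ends of the path at B3LYP-D3(BJ)/def2-SVP in the gas phase.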